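`C/[CH:5]=[CH:4]/O.C[CH2:3][CH:2]=O`

Begin with the ring of four reacting atoms at the saddle point: C2, C3, C5 and C4, taken round the ring. You find them in the reaction as drawn: `C/[CH:5]=[CH:4]/O.C[CH2:3][CH:2]=O>>C[CH:5]([CH:4](O)[CH:2]=O)[CH2:3]C`. This step is classed by the bonds that change in it: two carbon-carbon bonds form, a carbon-carbon bond breaks and a carbon-carbon double bond becomes a single bond; the other members are steps that start from two molecules, taken from a public data set and computed anew, that share this pattern. Membership goes by the changing bonds and by which of them share an atom, not by what else the molecules bear; the largest member has 10 non-hydrogen atoms.

What are the two molecules? On the left you have an enol, with its double bond between C4 and C5. C4 bears the hydroxyl group and one hydrogen, and C5 bears a methyl group and one hydrogen. Beside it stands an aldehyde, propanal. C2 is the aldehyde carbon, with its oxygen and one hydrogen, and C3 is the methylene carbon next to it, which bears two hydrogens and the end methyl group.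

Which bonds change? C3-C2 breaks, and this parts the aldehyde group from its ethyl chain. C4-C2 forms, joining the aldehyde carbon to the enol carbon that bears the hydroxyl group. C5-C3 forms, joining the methylene carbon to the enol carbon that bears the methyl group. C4-C5 drops to a single bond.

What is new in the product? C5 now bears an ethyl group, built on C3, beside its methyl group and hydrogen, and C4 now bears the aldehyde group of C2 beside its hydroxyl group and hydrogen.

Measured from the separated molecules, the two barriers share one level, B3LYP-D3(BJ)/def2-SVP, which also gave geometries and harmonic frequencies; each gas counts as ideal, 1 atm, 298.15 K; in this class two molecules meet at the saddle point. To reach a free energy of activation the electronic barrier is corrected for zero-point energy, for thermal enthalpy and, through minus the temperature times its change, for entropy. This step's barrier goes from 66.4 kcal/mol in electronic energy to 79.2 kcal/mol in free energy: by +12.8 kcal/mol. At the saddle point the two partners travel and tumble as one body; the free motion that is lost shows in the entropy term, +13.5 kcal/mol by itself. +13.8 kcal/mol is the median correction over 186 of the class's steps, and +12.2 kcal/mol to +15.2 kcal/mol holds four in five of them; the step told here lies inside that range. The rule to carry over: electronic barrier plus 13.8 kcal/mol gives the barrier in free energy, within 1.6 kcal/mol for at least four in five counted steps. Here: 80.2 kcal/mol by the sum, 79.2 kcal/mol by the calculation: 1.0 kcal/mol apart, inside the margin.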